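Which groups sit on or next to the atoms that react in `C[Si](C)(C)C[C:7]1=[CH:5][CH2:3][O:4][S@:1](=O)[CH2:8]1>>C[Si](C)(C)C[C:7]([CH:5]=[CH2:3])=[CH2:8].O=[S:1]=[O:4]`? The reactant is a six-membered ring with one carbon-carbon double bond, C7-C5, and with an oxygen and a sulfur side by side. C7 carries the trimethylsilylmethyl group, and C5 carries one hydrogen. C3 is a methylene group between C5 and O4, and C8 is a methylene group between C7 and S1. S1 bears a further oxygen outside the ring, doubly bonded, and it is a stereocentre as drawn.

Which ring bonds are lost? One molecule goes in and two come out. The four carbons C8, C7, C5 and C3 reappear as an open chain in the diene. S1 and O4 leave with the outer oxygen as sulfur dioxide. So C8-S1 breaks and C3-O4 breaks. Two bonds break, and none forms.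

What becomes of the other ring bonds? C7-C5 drops to a single bond. C8-C7 rises to a double bond, and C5-C3 rises to a double bond. These are the two double bonds of the diene, and C7-C5 is the link between them. C8 and C3 are now its two methylene ends. O4-S1 rises to a double bond, which gives sulfur dioxide its second sulfur-oxygen double bond.

What happens to the substituents? The trimethylsilylmethyl group stays on C7, and none of its bonds changes, so the diene carries it on an inner carbon. The sulfur of sulfur dioxide holds two like oxygens, so the stereocentre at S1 is gone.

What shape do the reacting atoms take at the saddle point? C3, O4, S1, C8, C7 and C5 form a ring of six atoms at the transition state, and the shape is exo. All six bond changes belong to this one step.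

No structure was relaxed in a solvent: each number there rests on single points at the gas-phase geometries and is set against the gas phase; energies are electronic, at B3LYP-D3(BJ)/def2-SVP, the barrier counted from the minimum at the reactant end of the path; 0.5 kcal/mol or less counts as about the same. The calculation gives a barrier of 15.9 kcal/mol in the gas phase. In acetonitrile the barrier moves down 0.4 (conductor-like model) and down 0.1 (SMD), in toluene down 0.2 and up 0.2, in kcal/mol: all four lie within 0.5 and count as about the same as in the gas phase.

The charges are IAO charges. The labelled atoms are, as drawn, the ring atoms C3, O4, S1, C8, C7 and C5: C8-S1 and C3-O4 break, C7-C5 drops to a single bond, and C8-C7, C5-C3 and O4-S1 rise to double bonds. The labelled atoms bear 0.22 e more charge, whatever its sign, at the transition state than at the reactant end of the path. Of every 100 of the 2,962 steps computed alike whose labelled atoms bear over 0.10 e more charge, signs aside, at the transition state, acetonitrile in the conductor-like model lowers the barrier in 71, leaves it about the same in 20 and raises it in 9: this step is one of the 20 with about the same barrier; in SMD acetonitrile leaves this step's barrier about the same.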